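A: The step as drawn is `C[C:1]1=[CH:5][C@H:2]([SiH3:3])[CH:7]=[CH:8]1>>C[C:1]1=[CH:8][C@@H:7]([SiH3:3])[CH:2]=[CH:5]1`. The ring has five carbons. The silyl group sits on C2, whose ring neighbours are C5 and C7, and the methyl group sits on C1, which is joined to C5 and C8. On the right side the silyl group stands on C7, and the methyl group is still on C1.

B: Which bonds change?

A: The bond Si3-C2 breaks and Si3-C7 forms. C1-C5 drops to a single bond, and C7-C8 drops to a single bond. C2-C5 rises to a double bond, and C8-C1 rises to a double bond.

A: As drawn, from left to right, this step is a [1,5]-sigmatropic shift of a silyl group around a cyclopentadiene ring.

B: From the structures alone, what would one expect?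

A: The forecaster reasoned that silicon would migrate readily. It expected silicon to bridge C2 and C7 in the transition state, so the barrier should stay under that of a hydrogen or an alkyl group making the same move. The methyl group was thought to sit symmetrically between the two termini. The forecaster reasoned that both sides carried the same substitution pattern. It concluded that the two sides would be mirror images of equal electronic energy, so the reaction should be thermoneutral.

B: How high is the climb, then?

A: Energies are given in electronic energy at ωB97M-V/def2-TZVP//B3LYP-D3(BJ)/def2-SVP in the gas phase, unless something else is named, and a barrier is counted from the reactant at its lowest located minimum. The step has a barrier in electronic energy above the reactant at its lowest located minimum at ωB97M-V/def2-TZVP//B3LYP-D3(BJ)/def2-SVP in the gas phase that comes to 13.6 kcal/mol. The blind forecast of 15.0 kcal/mol for the barrier in electronic energy above the reactant at its lowest located minimum at ωB97M-V/def2-TZVP//B3LYP-D3(BJ)/def2-SVP in the gas phase came out 1.4 kcal/mol too high, which counts as a hit.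

B: And with zero-point energy?

A: Next comes a barrier in electronic energy with zero-point energy above the reactant at its lowest located minimum at ωB97M-V/def2-TZVP//B3LYP-D3(BJ)/def2-SVP in the gas phase that comes to 13.3 kcal/mol.

B: Enthalpy?

A: The step shows a barrier in enthalpy above the reactant at its lowest located minimum at ωB97M-V/def2-TZVP//B3LYP-D3(BJ)/def2-SVP in the gas phase that comes to 12.9 kcal/mol.

B: What is the free energy of activation, strictly?

A: It is the height of the saddle point that enters the rate constant of the step, thermal terms included. With harmonic modes the step has a barrier in free energy (harmonic, 1 atm) above the reactant at its lowest located minimum at ωB97M-V/def2-TZVP//B3LYP-D3(BJ)/def2-SVP in the gas phase that comes to 13.6 kcal/mol.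

B: And the low modes?

A: The treatment after Grimme yields a barrier in free energy (low modes after Grimme, 1 atm) above the reactant at its lowest located minimum at ωB97M-V/def2-TZVP//B3LYP-D3(BJ)/def2-SVP in the gas phase that comes to 13.7 kcal/mol.

B: What about the standard state?

A: Harmonic modes there give a barrier in free energy (harmonic, 1 M) above the reactant at its lowest located minimum at ωB97M-V/def2-TZVP//B3LYP-D3(BJ)/def2-SVP in the gas phase that comes to 13.6 kcal/mol. The Grimme treatment gives a barrier in free energy (low modes after Grimme, 1 M) above the reactant at its lowest located minimum at ωB97M-V/def2-TZVP//B3LYP-D3(BJ)/def2-SVP in the gas phase that comes to 13.7 kcal/mol.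

B: Where does the step lead?

A: The path has a 0.0 kcal/mol reaction energy in electronic energy between the minima at the two ends of the path at ωB97M-V/def2-TZVP//B3LYP-D3(BJ)/def2-SVP in the gas phase. The geometry method finds a 0.0 kcal/mol reaction energy in electronic energy between the minima at the two ends of the path at B3LYP-D3(BJ)/def2-SVP in the gas phase. The step shows a 0.0 kcal/mol reaction energy in electronic energy between the separate, relaxed molecules of the two sides at ωB97M-V/def2-TZVP//B3LYP-D3(BJ)/def2-SVP in the gas phase. The blind forecast of 0.0 kcal/mol for the reaction energy in electronic energy between the separate, relaxed molecules of the two sides at ωB97M-V/def2-TZVP//B3LYP-D3(BJ)/def2-SVP in the gas phase came out exactly right, which counts as a hit.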